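`c1ccc(C/[CH:4]=[CH:6]/[CH2:8][O:2][CH:3]=[CH2:9])cc1`

The ring in which the bonds change has six atoms, C9, C3, O2, C8, C6 and C4, read in that order around the ring, and at the transition state it has the shape of a boat. Five of its six links are bonds in the reactant, `C=COC/C=C/Cc1ccccc1`, labelled `c1ccc(C/[CH:4]=[CH:6]/[CH2:8][O:2][CH:3]=[CH2:9])cc1`; the sixth, between C9 and C4, is absent there. The reactant is an open-chain ether. Its oxygen, O2, is bonded to C3 and to C8. C3 carries one hydrogen and is doubly bonded to C9, a terminal methylene carbon. C8 is a methylene carbon joined to C6, which carries one hydrogen and is doubly bonded to C4. C4 carries one hydrogen and the one substituent of the chain, a benzyl group: a methylene carbon attached to an unsubstituted phenyl ring. Apart from hydrogen, C9, C3, C8 and C6 carry no group outside the ring of reacting atoms.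

In the rearrangement, C9-C4 forms and O2-C8 breaks. C3-O2 rises to a double bond, C8-C6 rises to a double bond, C9-C3 drops to a single bond and C6-C4 drops to a single bond, all in the same step.

The product is `C=C[C@@H](CC=O)Cc1ccccc1`, labelled `c1ccc(C[C@H:4]([CH2:9][CH:3]=[O:2])[CH:6]=[CH2:8])cc1`, an open-chain aldehyde. C3 is now the aldehyde carbon, with O2 as its oxygen, and it keeps its one hydrogen. C9 is a methylene carbon between C3 and C4. C6 and C8 make up a vinyl group, with C8 as its terminal methylene carbon, and that group stands on C4. The benzyl group stays on C4, which now carries four different groups: hydrogen, the benzyl group, the vinyl group and the chain through C9 to the aldehyde. C4 is a stereocentre, drawn with one configuration. The phenyl ring and its methylene link stand unchanged in the product.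

54 reactions that we have computed ourselves make up a card of this reaction's class: each, as drawn, a Claisen-type [3,3]-sigmatropic rearrangement of an allyl vinyl or allyl aryl ether, sulfide or amine, each with a path that joins its two ends; all of them are computed here along the path that passes through a boat-shaped saddle point, start from a 6-substituted allyl vinyl ether, and vary in the (E) group on the end carbon of the allyl part. At ωB97M-V/def2-TZVP//B3LYP-D3(BJ)/def2-SVP in the gas phase, all energies are electronic; a barrier counts from the minimum at the reactant end of the path. From 35.6 kcal/mol to 38.0 kcal/mol run the middle eight tenths of the card's barriers; the median of all is 37.1 kcal/mol. The card's test on itself: each member is left out in turn and given the median of the others; the mean absolute error is 0.7 kcal/mol, and 93% of the estimates lie within two kcal/mol. This reaction's own estimate, made without it, is 37.1 kcal/mol. Its calculated barrier is 37.3 kcal/mol. Among the card's barriers this one lies inside the span that holds eight of ten. The estimate came out 0.2 kcal/mol too low, a miss smaller than the card's mean error of 0.7 kcal/mol. At the saddle point, for C9-C4 the card's middle eight tenths run from 2.40 Å to 2.48 Å, the card's estimate is 2.45 Å, the calculated length 2.43 Å; for O2-C8 the card's middle eight tenths run from 1.98 Å to 2.08 Å, the card's estimate is 2.03 Å, the calculated length 2.01 Å. Judged by how far the bond changes have come, the transition state is central.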